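What happens, bond by bond, in the step `CCC[C:7]1([C:1](=[O:6])[N-:4][O:2][C:9](C)=O)CCC1>>CCC[C:7]1([N:4]=[C:1]=[O:6])CCC1.C[C:9](=O)[O-:2]`, and how high is its barrier?

C7-N4 has to form, and C7-C1 and N4-O2 have to break. The step drawn here, read from left to right, is a Lossen rearrangement of an O-acyl hydroxamate anion to an isocyanate and a carboxylate ion.

The anion carries a four-membered carbon ring with a propyl chain on one ring carbon. That ring carbon is C7, which also holds the carbonyl carbon C1. N4 bears the formal negative charge and sits between C1 and O2, and O2 carries the acetyl group through C9. In the products C7 is bonded to N4, C1-N4 rises to a double bond, and O2 stays on C9 in the carboxylate ion.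

Three questions are open. Do the bonds change in a single event, or does an intermediate lie on the way? How far has each bond come at the saddle point? Where does the negative charge go as N4-O2 opens?

On the first question, along the path the bonds change in one stage. The saddle point has a single imaginary frequency of 477i cm-1 and lengths of 2.13 Å for C7-N4 and 1.74 Å for C7-C1 and 2.14 Å for N4-O2 at the transition state. For comparison, the path starts with C7-C1 at 1.53 Å at the reactant end of the path and N4-O2 at 1.46 Å, and it ends with C7-N4 at 1.44 Å at the product end of the path. What moves in the imaginary mode? Of the stretching of the three forming and breaking bonds in the imaginary mode, N4-O2 makes up 51%.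

By bond order is meant the Wiberg bond order in the IAO basis, by charge the IAO charge. At the saddle point, C7-N4 stands at 25% of its change in bond order at the transition state, C7-C1 stands at 42% of its change in bond order, and N4-O2 stands at 72% of its change in bond order. The bond order of C7-C1 at the transition state, 0.55, is larger than that of N4-O2, 0.26. The structure has a synchronicity of 0.72 at the transition state, and this is a central transition state. As for the sequence, along the path C7-N4 lags behind N4-O2, and along the path C7-N4 lags behind C7-C1.

Now the charge. O2 holds a charge of -0.28 e on O2 at the reactant end of the path and then a charge of -0.58 e on O2 at the transition state. N4 holds a charge of -0.40 e on N4 at the reactant end of the path and then a charge of -0.31 e on N4 at the transition state.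

How high is the climb to this structure, and where does the step end? What follows is electronic energy at B3LYP-D3(BJ)/ma-def2-SVP (with p functions on hydrogen) in a conductor-like polarizable continuum model of water, with each barrier counted from the minimum at the reactant end of the path, wherever nothing else is named; the geometries were optimised in that medium too. In the calculation, the barrier in electronic energy above the minimum at the reactant end of the path in a conductor-like polarizable continuum model of water, always with the saddle point and the minima on both sides as optimised at B3LYP-D3(BJ)/ma-def2-SVP (with p functions on hydrogen), comes to 24.5 kcal/mol at B3LYP-D3(BJ)/ma-def2-SVP (with p functions on hydrogen), 29.7 kcal/mol at M06-2X/def2-TZVP, 26.7 kcal/mol at PBE0-D3(BJ)/def2-TZVP and 27.9 kcal/mol at ωB97X-D/def2-TZVP. The step ends with a reaction energy of -37.8 kcal/mol in electronic energy between the minima at the two ends of the path at B3LYP-D3(BJ)/ma-def2-SVP (with p functions on hydrogen) in a conductor-like polarizable continuum model of water.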